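`CO[c:4]1o[cH:1][cH:6][cH:8]1.C/[N:2]=[CH:3]/c1ccoc1`

The methoxy group sits on C4 of the furan `CO[c:4]1o[cH:1][cH:6][cH:8]1`, right beside the ring oxygen, and C1 on the other side of that oxygen carries a hydrogen. The five-membered ring runs from C4 through C8 and C6 to C1 and closes through the oxygen. In the imine `C/[N:2]=[CH:3]/c1ccoc1`, N2 bears a methyl group, and C3 bears a hydrogen and a second furan ring.

C1 and C4 are the two ends of the furan that can bond to the imine, and the carbon-nitrogen double bond offers two ends to receive them. That gives two pairings. The meta pairing is drawn as `CO[c:4]1o[cH:1][cH:6][cH:8]1.C/[N:2]=[CH:3]/c1ccoc1>>CO[C@:4]12O[C@H:1]([CH:6]=[CH:8]1)[C@@H:3](c1ccoc1)[N:2]2C`. In it C1-C3 forms and C4-N2 forms, C3-N2 drops to a single bond, C6-C8 rises to a double bond, and C1-C6 and C4-C8 drop to single bonds. In the ortho pairing C4-C3 forms and C1-N2 forms. The meta product therefore has C4 joined to the methoxy oxygen, the ring oxygen and N2, while the ortho product has the methoxy group and the furan ring on the neighbouring carbons C4 and C3.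

Each pairing comes in two forms with the same bonds, which go by the names exo and endo. The products are exo meta `CO[C@@]12C=C[C@@H](O1)[C@@H](c1ccoc1)N2C`, endo meta `CO[C@]12C=C[C@H](O1)[C@@H](c1ccoc1)N2C`, exo ortho `CO[C@@]12C=C[C@@H](O1)N(C)[C@H]2c1ccoc1` and endo ortho `CO[C@]12C=C[C@H](O1)N(C)[C@H]2c1ccoc1`. On all four paths the reacting atoms form a ring of six atoms at the transition state.

From these structures the forecaster reasoned that the methoxy group would push electron density through the ring and make C1 the nucleophilic end. It thought that C4 would best tolerate positive character. The forecaster judged that C3 would be the electrophilic atom of the imine. C1 should then pair with C3 and C4 with N2. The forecaster argued that the ortho paths would force C1 onto nitrogen and C4 onto the substituted carbon C3. The forecaster expected that both meta paths would lie below both ortho paths. The forecaster reasoned that the furyl ring would add cost on the endo paths. The forecaster expected that exo would lie below endo within each pairing.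

Energies are given in electronic energy at ωB97M-V/def2-TZVP//B3LYP-D3(BJ)/def2-SVP in the gas phase and a barrier is counted from the separated molecules, unless something else is named. The blind forecast that the barriers would rise in the order the exo meta path, the endo meta path, the exo ortho path and the endo ortho path holds: in rising order of the barrier in electronic energy above the separated molecules at ωB97M-V/def2-TZVP//B3LYP-D3(BJ)/def2-SVP in the gas phase: the exo meta path, 22.7 kcal/mol; the endo meta path, 26.9 kcal/mol; the exo ortho path, 28.7 kcal/mol; the endo ortho path, 30.9 kcal/mol.

Within the meta pairing, the exo meta path is favoured over the endo meta path, of the paths computed. In the calculation, the barrier in electronic energy above the separated molecules at ωB97M-V/def2-TZVP//B3LYP-D3(BJ)/def2-SVP in the gas phase of the endo meta path lies 4.2 kcal/mol above that of the exo meta path. Across the two exo paths, the barrier in electronic energy above the separated molecules at ωB97M-V/def2-TZVP//B3LYP-D3(BJ)/def2-SVP in the gas phase of the exo meta path lies 6.0 kcal/mol below that of the exo ortho path. The series as a whole spans a range of 8.2 kcal/mol between the lowest and the highest value of the barrier in electronic energy above the separated molecules at ωB97M-V/def2-TZVP//B3LYP-D3(BJ)/def2-SVP in the gas phase in the series.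

For the four products, in rising order of the reaction energy in electronic energy between the separate, relaxed molecules of the two sides at ωB97M-V/def2-TZVP//B3LYP-D3(BJ)/def2-SVP in the gas phase: the exo meta path, -7.8 kcal/mol; the endo ortho path, -5.4 kcal/mol, and the endo meta path, -5.3 kcal/mol, about the same; the exo ortho path, -3.4 kcal/mol. Does the reaction energy go along with the barrier here? Among the four paths, in four of the five pairs that differ in both, the lower barrier in electronic energy above the separated molecules at ωB97M-V/def2-TZVP//B3LYP-D3(BJ)/def2-SVP in the gas phase goes with the lower reaction energy between the separate, relaxed molecules of the two sides, in the other one with the higher; in one further pair the barrier differs though the reaction energy does not. Now the transition states themselves.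

The charges are IAO charges and the bond orders are of Wiberg's kind, in the IAO basis, at B3LYP-D3(BJ)/def2-SVP. The transition state is central in all four paths. For the bond-making on the meta paths, the two forming bonds have made 49% of their change in bond order on average at the transition state of the exo meta path, and the two forming bonds have made 49% of their change in bond order on average at the transition state of the endo meta path. On the ortho side, the two forming bonds have made 50% of their change in bond order on average at the transition state of the exo ortho path, and the two forming bonds have made 48% of their change in bond order on average at the transition state of the endo ortho path. How evenly do the two forming bonds share that change? In rising order of the synchronicity at the transition state: the exo ortho path, 0.75; the endo ortho path, 0.83, and the endo meta path, 0.84, about the same; the exo meta path, 0.99. For the bonds of the exo ortho path, C1-N2 is further along than C4-C3 at the transition state of the exo ortho path.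

Next come the charges, beginning with the two furan termini. On the exo meta path the calculation places 0.44 e on C4 at the transition state of the exo meta path and 0.03 e on C1. The exo ortho path has 0.37 e on C4 at the transition state of the exo ortho path and 0.13 e on C1. At the imine nitrogen, in rising order of the charge on N2 at the transition state: the endo meta path, -0.37 e; the exo meta path, -0.33 e; the endo ortho path, -0.29 e, and the exo ortho path, -0.27 e, about the same. At the imine carbon, in rising order of the charge on C3 at the transition state: the exo ortho path, -0.08 e, and the endo ortho path, -0.07 e, about the same; the exo meta path, -0.02 e, and the endo meta path, -0.01 e, about the same.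

Does the charge on C3 at the transition state go along with the barrier here? Among the four paths, in every pair that differs in both, the lower barrier in electronic energy above the separated molecules at ωB97M-V/def2-TZVP//B3LYP-D3(BJ)/def2-SVP in the gas phase goes with the less negative charge on C3 at the transition state; in two further pairs the barrier differs though that charge does not.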